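Start with the atoms that react in `COC(OC)[C@@H:6](C)[OH:9].C[CH:7]=[O:2]>>COC(OC)[C:6](C)=[O:9].C[CH2:7][OH:2]`. On the left, C6 is a carbon with four different neighbours: the hydroxyl oxygen O9, which bears H9; the hydrogen H6; a methyl group; and a carbon that carries two methoxy groups and one hydrogen of its own. Its partner is C7, the aldehyde carbon, which bears a methyl group and one hydrogen and is double-bonded to O2. The step drawn here, read from left to right, is an uncatalysed transfer of two hydrogens from an alcohol to a carbonyl group.

The alcohol is `COC(OC)[C@@H:6](C)[OH:9]`, a three-carbon chain with the hydroxyl group on its middle carbon, and the drawing fixes the configuration at C6. The carbonyl partner is acetaldehyde, `CC=O`. Both molecules are neutral and open-chain, and two molecules stand on each side of the arrow.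

Four bonds to hydrogen are involved: two break and two form, all in the same step. H6 starts on carbon and ends on carbon: the H6-C6 bond breaks and the H6-C7 bond forms. H9 starts on oxygen and ends on oxygen: the O9-H9 bond breaks and the H9-O2 bond forms. The two carbon-oxygen bonds change as well: C6-O9 rises to a double bond, and C7-O2 drops to a single bond.

The right side holds the ketone `COC(OC)[C:6](C)=[O:9]`, where C6 bears the doubly bonded O9, the methyl group and the carbon with the two methoxy groups, and is no longer a stereocentre. Beside it stands ethanol, `C[CH2:7][OH:2]`, where C7 has gained H6 as a second hydrogen and O2 is a hydroxyl oxygen bearing the former H9. The two methoxy groups and both methyl groups stand unchanged on the right.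

In this class two molecules meet at the saddle point; level, geometries and harmonic frequencies: B3LYP-D3(BJ)/def2-SVP; ideal gases, 298.15 K, 1 atm each; barriers count from the separated molecules. From electronic to Gibbs free energy a barrier adds three changes: zero-point energy, thermal enthalpy, and entropy times minus the temperature. The barrier goes from 18.7 kcal/mol in electronic energy to 28.3 kcal/mol in free energy: by +9.6 kcal/mol. The entropy term alone comes to +12.9 kcal/mol: at the saddle point two molecules move as one unit, and free motion has turned into vibration. Over 91 counted reactions of the class: a median of +9.7 kcal/mol, +8.9 kcal/mol to +10.4 kcal/mol for four in five; here it lies inside that range. Adding 9.7 kcal/mol to the electronic barrier of each of these reactions gave the one in free energy to within 0.8 kcal/mol in at least four cases in five: the margin to keep. This reaction's own sum, 28.4 kcal/mol, misses the computed 28.3 kcal/mol by 0.1 kcal/mol: inside the margin. B3LYP-D3(BJ)/def2-SVP puts this step's electronic barrier too low: on the same geometries ωB97M-V/def2-TZVP gives 28.1 kcal/mol.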